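In the reactant `C=[C:3](/[N:4]=[CH:5]\C)[NH2:2]` the atom C3 carries three things: a terminal methylene group, the amino nitrogen N2 with its two hydrogens, and the imine nitrogen N4. N4 is doubly bonded to C5, and C5 bears a methyl group and one hydrogen. The product `[CH2-][C:3]1=[N:4][C@@H:5](C)[NH2+:2]1` is drawn with a ring made of N2, C3, N4 and C5. In it N2 has a formal positive charge and the exocyclic methylene carbon a formal negative one. Between the two drawings one new bond appears: N2-C5 forms. In the drawings C5-N4 drops to a single bond, as does the bond from C3 to the methylene carbon, and C3-N4 rises to a double bond. At the transition state the reacting atoms form a ring of four atoms.

From the structures alone the forecaster reasoned that the amino lone pair would attack the imine carbon while the electrons of the imine double bond shift toward C3. Only one bond forms and none breaks, so the forecaster expected bond formation and electron reorganization to proceed together in a single event. The forecaster argued that a small ring with an endocyclic double bond should be costly to close. It reasoned that separated charges without any surrounding medium would place the product high above the neutral conjugated reactant. The forecaster concluded that the climb should be very large, and that the transition state should look like the ring-closed, charge-separated species.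

For what follows, energies are given in electronic energy at B3LYP-D3(BJ)/def2-SVP in the gas phase, unless something else is named, and a barrier is counted from the minimum at the reactant end of the path, and by bond order is meant the Wiberg bond order in the IAO basis.

The quantity to watch along the path is the distance between the amino nitrogen and the imine carbon, with the bond order that goes with it. At the top of the profile the calculation finds that 71% into the stretch of the path in which the bonds change, the electronic energy at B3LYP-D3(BJ)/def2-SVP in the gas phase stands at 54.7 kcal/mol above the minimum at the reactant end of the path; N2-C5 is 1.86 Å long (bond order 0.56). On the location of this point, the transition state lies at 71% of the stretch of the path in which the bonds change. The blind forecast that the transition state would be late holds: judged by how far the bond changes have come, the transition state is late.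

What remains to be looked at is the product end of the path, where the ring bond approaches its final length. Close to the end of the stretch, 98% into the stretch of the path in which the bonds change, the electronic energy at B3LYP-D3(BJ)/def2-SVP in the gas phase stands at 51.4 kcal/mol above the minimum at the reactant end of the path; N2-C5 is 1.64 Å long (bond order 0.80). As to the course of the bond changes, the blind forecast that the path would run in one stage holds: along the path the bonds change in one stage.

The height of the climb is the remaining question. The path itself yields a 54.7 kcal/mol barrier in electronic energy above the minimum at the reactant end of the path at B3LYP-D3(BJ)/def2-SVP in the gas phase. A single-point energy on the same geometries gives a 53.7 kcal/mol barrier in electronic energy above the minimum at the reactant end of the path at ωB97M-V/def2-TZVP//B3LYP-D3(BJ)/def2-SVP in the gas phase. Concerning the height, the blind forecast of 50.0 kcal/mol for the barrier in electronic energy above the minimum at the reactant end of the path at B3LYP-D3(BJ)/def2-SVP in the gas phase was 4.7 kcal/mol too low.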